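`C[c:2]1[n:9][n:10][cH:11][n:1][n:8]1.CC/[CH:3]=[CH:6]/[N+](=O)[O-]>>CC[C@H:3]1[C@@:2]2(C)[N:9]=[N:10][C@H:11]([N:1]=[N:8]2)[C@@H:6]1[N+](=O)[O-]`

`C[c:2]1[n:9][n:10][cH:11][n:1][n:8]1.CO/[CH:3]=[CH:6]/[N+](=O)[O-]>>CO[C@@H:3]1[C@:2]2(C)[N:9]=[N:10][C@@H:11]([N:1]=[N:8]2)[C@H:6]1[N+](=O)[O-]`

Taken from left to right as drawn, each of the two reactions is a Diels-Alder reaction of an azine with an alkene or allene.

The ethyl member carries an ethyl group on C3 where the methoxy member carries a methoxy group, and that is the single change between the two structures. On the left-hand side of each reaction stand two molecules. One is shared by both members: a six-membered ring of C2, N9, N10, C11, N1 and N8, with a methyl group on C2 and a hydrogen on C11. The other is an alkene with the double bond C3-C6, a nitro group on C6 and the varied group on C3. On the right-hand side stands one bicyclic molecule, in which the bridgeheads C2 and C11 are joined by three bridges of two atoms each: N9-N10, N8-N1 and C3-C6. Two bonds are new in both members: C2-C3 forms and C11-C6 forms. No bond is drawn as broken. C3-C6 drops to a single bond, C2-N8, C2-N9, N1-C11 and N10-C11 drop to single bonds, and N8-N1 and N9-N10 rise to double bonds. On each side the varied group sits directly on C3, an atom of a new bond: the ethyl group through its methylene carbon, the methoxy group through its oxygen.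

Which member has the lower, that is the more negative, reaction energy is said only for differences above 1.0 kcal/mol; the level B3LYP-D3(BJ)/def2-SVP and the gas phase are common to the four reaction energies; the four numbers rest on the structures optimised at B3LYP-D3(BJ)/def2-SVP, on which the harmonic frequencies are computed at the same level; a reaction energy is, for both members, the difference between the separate, relaxed molecules of the two sides, left-hand side subtracted from right-hand side; a molecule's zero-point-corrected energy takes in, beside the electronic energy, the energy that its harmonic vibrations keep at absolute zero.

The ethyl member has a reaction energy of -18.2 kcal/mol in electronic energy, the methoxy member one of -11.9 kcal/mol: a difference of 6.3 kcal/mol, and the ethyl member lies lower.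

In the zero-point-corrected energy the ethyl member shows a reaction energy of -14.0 kcal/mol, the methoxy member one of -8.6 kcal/mol; the ethyl member's reaction energy is the lower of the two, by 5.4 kcal/mol.

Subtracting the ethyl member's reaction energy from the methoxy member's gives the energy of a formal exchange: the methoxy member's reaction forwards, the ethyl member's backwards.

The step from electronic energy to the zero-point-corrected energy changes the reaction energy of the ethyl member by +4.2 kcal/mol and that of the methoxy member by +3.3 kcal/mol; the difference between the two changes by 0.9 kcal/mol, from +6.3 kcal/mol to +5.4 kcal/mol.

For this class the count runs over 319 pairs, which draw on 277 reactions: a pair's difference changes by a median of 0.3 kcal/mol, against 4.3 kcal/mol for a reaction energy alone, both as sizes; in eight pairs out of ten the change is 0.6 kcal/mol or less; 233 pairs can be ranked in electronic energy, and in the zero-point-corrected energy the ranking is unchanged in 214, reversed in none and lost, as too close, in 19; this pair was itself counted for the class.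

On a further pair from this class, carry the difference in electronic energy over unchanged; eight times out of ten the difference in the zero-point-corrected energy lies within 0.6 kcal/mol of that; the ranking is kept in 214 of 233 ranked pairs; single reaction energies are shifted at least twice as much, 4.3 kcal/mol against 0.3 kcal/mol in the median; the 0.6 kcal/mol reflects how the differences scatter, not how accurate the harmonic treatment is.

This pair: a change of 0.9 kcal/mol in the difference, outside the 0.6 kcal/mol that covers eight pairs in ten; in electronic energy as in the zero-point-corrected energy, the lower reaction energy belongs to the ethyl member.

How often such an estimate holds was counted on some computed cases of the class; for further cases it may hold less often.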